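`[N-:2]=[N+:6]=[O:4].CC(C)OC(=O)[CH:1]=[CH2:8]`

The ring to fix in my head is the one the reacting atoms form at the saddle point: five atoms, N2, N6, O4, C8 and C1, in the reaction `[N-:2]=[N+:6]=[O:4].CC(C)OC(=O)[CH:1]=[CH2:8]>>CC(C)OC(=O)[C@H:1]1[N:2]=[N:6][O:4][CH2:8]1`. Going round it, N2, N6 and O4 come from one partner, C1 and C8 from the other, and every bond change of this step lies among them.

Start with the left-hand partner, `[N-:2]=[N+:6]=[O:4]`. It is a chain of three atoms drawn with two double bonds, the formal minus on the end nitrogen N2, the formal plus on the central nitrogen N6, and O4 at the other end. The right-hand partner, `[CH2:8]=[CH:1]C(=O)OC(C)C`, is an isopropyl ester. Its carbon-carbon double bond runs between C1, which carries the ester group and one hydrogen, and C8, the methylene end. The carbonyl group and the isopropyl group come through unchanged as drawn.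

Now pair up the ends. The chain offers N2 and O4, the double bond offers C1 and C8, and the product `CC(C)OC(=O)[C@@H:1]1[CH2:8][O:4][N:6]=[N:2]1` settles which goes where: N2 ends up on C1, O4 on C8. Two bonds form in this step, O4-C8 and N2-C1. Reading round the drawn product gives C1, N2, N6, O4, C8 and back to C1, a ring of five atoms with the ester group on C1. O4-N6 drops to a single bond, and C8-C1 drops to a single bond. N2-N6 is drawn double on both sides of the arrow. The formal charges of the chain are gone in the product, and C1 is now a stereocentre bearing hydrogen, the ester group, N2 and C8. No atom leaves: the product holds every atom of both partners.

This is one step, with one saddle point between reactants and product, and at the transition state the ester's carbonyl group is s-cis to the reacting C8-C1 double bond. How high is it?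

No structure was relaxed in a solvent: each number there rests on single points at the gas-phase geometries and is set against the gas phase; energies are electronic, at B3LYP-D3(BJ)/def2-SVP, the barrier counted from the complex of the two partners; 0.5 kcal/mol or less counts as about the same. The calculation gives this step a barrier of 27.9 kcal/mol in the gas phase. For acetonitrile, the conductor-like model lowers the barrier by 0.9 kcal/mol; SMD lowers it by 2.1 kcal/mol. For toluene, the conductor-like model lowers the barrier by 0.5 kcal/mol; SMD lowers it by 1.3 kcal/mol: the first counts as about the same as in the gas phase. In the conductor-like model the barrier comes out about the same in acetonitrile and in toluene: 0.4 kcal/mol apart. The charges are IAO charges. The labelled atoms are N2, N6 and O4 of the three-atom chain and C1 and C8 of the ester's carbon-carbon double bond; O4-C8 and N2-C1 form there, O4-N6 drops to a single bond and C8-C1 drops to a single bond. The labelled atoms bear 0.30 e less charge, whatever its sign, at the transition state than at the reactant end of the path. Take 100 steps computed alike whose labelled atoms bear over 0.10 e less charge, signs aside, at the transition state: acetonitrile in the conductor-like model lowers the barrier in 31 of them, leaves it about the same in 36 and raises it in 33; this step is among the 31 with the lower barrier; in SMD acetonitrile lowers this step's barrier.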